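`COC(=O)[C:3](C)=[N+:6]=[N-:8].C[C:9]#[C:1]Br`

Two groups sit on the diazo carbon C3, a methyl group and a methyl ester, and the alkyne carries a methyl group on C9 and a bromine on C1: `COC(=O)[C:3](C)=[N+:6]=[N-:8].C[C:9]#[C:1]Br>>COC(=O)[C@:3]1(C)[N:6]=[N:8][C:1](Br)=[C:9]1C`. As drawn, from left to right, this step is a 1,3-dipolar cycloaddition of a diazo compound to an alkyne.

The diazo compound is a methyl ester with its diazo unit on the carbon next to the carbonyl group. Its chain of three atoms, C3, N6 and N8, is drawn with the double bonds C3-N6 and N6-N8, a formal plus charge on the inner N6 and a formal minus charge on the terminal N8. C3 carries no hydrogen: its two other bonds go to the methyl group and to the carbonyl carbon of the ester. The alkyne has the triple bond C9-C1 between a carbon bearing a methyl group and a carbon bearing a bromine, and neither of these carbons carries a hydrogen.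

Each end of the three-atom chain bonds to one end of the triple bond. Two bonds form: C3-C9 joins the diazo carbon to the alkyne carbon with the methyl group, and N8-C1 joins the terminal nitrogen to the alkyne carbon with the bromine. C3-N6 drops to a single bond. C9-C1, triple on the left, is drawn as a double bond on the right. N6-N8 is drawn double on both sides of the arrow, and the drawing of the product has no formal charges.

The product has a new ring of C3, N6, N8, C1 and C9. C3 is now a stereocentre with four bonds to carbon and nitrogen, and the bromine is on a ring carbon of the new double bond.

Counted from the separated molecules; in this class two molecules meet at the saddle point; all at B3LYP-D3(BJ)/def2-SVP in the gas phase, the geometries and harmonic frequencies too. Added here is the change in zero-point energy, the energy that a molecule's vibrations keep even at absolute zero. In electronic energy 14.6 kcal/mol, with zero-point energy 15.5 kcal/mol: this reaction's correction comes to +0.9 kcal/mol. Over 227 counted reactions of the class: a median of +0.8 kcal/mol, +0.5 kcal/mol to +1.2 kcal/mol for four in five. Among these reactions a correction of +0.8 kcal/mol brought the electronic barrier to the one with zero-point energy, within a margin of 0.4 kcal/mol, in at least four cases in five. Here: 15.4 kcal/mol by the sum, 15.5 kcal/mol by the calculation: 0.1 kcal/mol apart, inside the margin.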